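The forecaster's first thought on seeing `c1(CN2CCC(CC2)C[N:1]([C@]2(c3ccc(OC)nc3CC[C@H]2OC)C)CCC[CH2:2][Br:4])ccccc1>>[C@@H]1(OC)CCc2c([C@]1(C)[N+:1]1([CH2:2]CCC1)CC1CCN(CC1)Cc1ccccc1)ccc(n2)OC.[Br-:4]` was that N1 would attack C2 from behind and push out bromide. In kind, the step is a displacement of bromide by an amine of the same chain, which closes a ring. Read the two sides and you see what has to be paid for: a neutral molecule on the left, a cation and a bromide anion on the right. The product carries a five-membered ring.

So what would you weigh if you had only these structures? The forecaster reasoned that in the gas phase only the developing ion pair itself could pay for the charge separation. Bromide should leave well, and the fairly basic nitrogen should help. The forecaster reasoned that the closure would freeze only a few rotors of the chain. What pulls the other way? The forecaster thought that a four-coordinate N1 would force its large groups together. The forecaster argued that the tether would prevent a collinear approach and would cost some overlap. The departing bromide might sit near polarised hydrogens around the nitrogen, and the large framework should carry charge better than a small amine would. The forecaster concluded that a barrier should come out of this balance. The forecaster pictured C2-Br4 as stretched at the saddle point, with much of that stretching done before N1-C2 would be complete.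

Now you can turn to the calculation. The origin of both geometries and energies is OrbMol v2, a neural network potential. Counting starts at the path's first minimum, in gas-phase free energy (1 atm, 298 K, low modes treated after Grimme).

How high is the step, then? This ring closure comes with a barrier that comes to 31.8 kcal/mol. The blind forecast of 25.0 kcal/mol for the barrier lies 6.8 kcal/mol under the calculated value. And the two sides of the step? Next comes a 13.4 kcal/mol reaction energy from start to end of the path, the products lying together as an ion pair. The path began from a single starting conformer.

What do the bonds look like at the saddle point? Wiberg bond orders were computed with GFN2-xTB. Here you find an N1-C2 bond order of 0.33 at the transition state and a C2-Br4 bond order of 0.54.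

Turn now to the lengths, and take the new bond N1-C2. In the product you find N1-C2 of length 1.54 Å at the product end, and the saddle point has N1-C2 measuring 2.07 Å in the transition state. The guess of 2.05 Å for N1-C2 is 0.02 Å shorter than the calculated value.

Then the bond that breaks, C2-Br4. The reactant has C2-Br4 of length 1.95 Å in the path's first minimum, and the optimised saddle point has C2-Br4 measuring 2.51 Å in the transition structure. The forecast of 2.60 Å for C2-Br4 is 0.09 Å longer than the calculated value. The potential was built to copy ωB97M-V in def2-TZVPD. The uphill reaction energy belongs to the gas phase. A polar solvent stabilises the ammonium and bromide ions, and there such a ring closure runs downhill.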